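Two bonds have to be made in `C[C:3]([CH:4]=[CH2:2])=[CH2:9].N#C[C:7]#[CH:8]>>C[C:3]1=[CH:4][CH2:2][C:7](C#N)=[CH:8][CH2:9]1`: C2-C7 and C9-C8. None breaks as drawn, yet the atoms between them are rearranged as well: C2-C4 and C3-C9 each drop to a single bond, C4-C3 rises to a double bond, and the triple bond C7-C8 ends up as a double bond. The partner with the cyano group is the same in both reactions. The diene of the methyl member is `[CH2:2]=[CH:4][C:3](=[CH2:9])C`; that of the trimethylsilyl member is `[CH2:2]=[CH:4][C:3](=[CH2:9])[Si](C)(C)C`, with the trimethylsilyl group in the place of the methyl group on C3. C3 is an end of neither new bond. It is bonded to C9, which gains a new bond, while C2 stands two bonds away from it, across C4.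

What does the exchange on C3 do to the barrier? Does it bear on the new bond at C9, one atom from the group, differently from the new bond at C2? Where does each reaction end? For the energies, unless the sentence names something else, read every energy as electronic energy at ωB97M-V/def2-TZVP on geometries from B3LYP-D3(BJ)/def2-SVP in the gas phase and every barrier as measured from the separated molecules. From the methyl member to the trimethylsilyl member the barrier in electronic energy above the separated molecules at ωB97M-V/def2-TZVP//B3LYP-D3(BJ)/def2-SVP in the gas phase goes down by 1.9 kcal/mol, from 19.9 kcal/mol to 18.0 kcal/mol.

At the transition state of each member, the reacting atoms form a ring of six atoms. For the description of these structures, the charges are IAO charges and the bond orders are of Wiberg's kind, in the IAO basis, at B3LYP-D3(BJ)/def2-SVP. How far along the path does the saddle point lie? The transition state is early in both members.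

The new bond beside the substituted carbon comes up for inspection next: does C9-C8 stand further along than the remote C2-C7? C9-C8 is further along than C2-C7 at the transition state of the methyl member. With the other group on C3, the calculation finds that, at the transition state of the trimethylsilyl member, C9-C8 is further along than C2-C7. The two members are about the same in the mean share of their change in bond order that the two forming bonds have made, the charge on C2, the charge on C7, the charge on C8 and the synchronicity, all at the transition state.

What charge sits on the reacting atom next to the group? The calculation places -0.26 e on C9 at the transition state of the methyl member, and -0.24 e on C9 at the transition state of the trimethylsilyl member.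

Each reaction closes a ring of six atoms, giving `CC1=CCC(C#N)=CC1` and `C[Si](C)(C)C1=CCC(C#N)=CC1`. For these end points, the reaction energy in electronic energy between the separate, relaxed molecules of the two sides at ωB97M-V/def2-TZVP//B3LYP-D3(BJ)/def2-SVP in the gas phase for the methyl member, -68.9 kcal/mol, is higher than that for the trimethylsilyl member, -70.0 kcal/mol.

How far does the barrier comparison hang on the method? Returning to the barrier, the barrier in electronic energy above the separated molecules at B3LYP-D3(BJ)/def2-SVP in the gas phase for the trimethylsilyl member, 11.5 kcal/mol, is lower than that for the methyl member, 13.3 kcal/mol.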